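A methyl group on the ring alkene and a doubly bonded oxygen on sulfur are what catch the eye in this drawing: `C[C:7]1=[CH:2][CH2:5][O:3][S@@:4](=O)[CH2:8]1>>C[C:7]([CH:2]=[CH2:5])=[CH2:8].O=[S:4]=[O:3]`. As drawn, from left to right, this step is a retro-hetero-Diels-Alder loss of sulfur dioxide from a sultine to a diene. The ring runs C7, C2, C5, O3, S4, C8 and back to C7. The methyl group stands on C7, which is double-bonded to C2, and C2 carries one hydrogen. C5 and C8 are both methylene carbons, C5 bonded to O3 and C8 to S4. S4 is a stereocentre. Two bonds break: C8-S4 and C5-O3. C7-C2 drops to a single bond. C8-C7 and C2-C5 each rise to a double bond, and O3-S4 rises to a double bond. What is new is an open-chain diene with methylene ends at C5 and C8, and sulfur dioxide, whose sulfur now bears two doubly bonded oxygens. In this class one molecule passes through the saddle point; level, geometries and harmonic frequencies: B3LYP-D3(BJ)/def2-SVP; an ideal gas, 298.15 K, 1 atm; barriers count from the reactant at its lowest located minimum. The transition state computed for this step is the exo one; the endo one lies lower in energy. From electronic to Gibbs free energy a barrier adds three changes: zero-point energy, thermal enthalpy, and entropy times minus the temperature. In free energy the barrier of this step reads 18.8 kcal/mol, in electronic energy 21.6 kcal/mol: they differ by the correction, -2.8 kcal/mol. The entropy term alone comes to -1.1 kcal/mol: a single molecule keeps its translation and nearly all its rotation on the way to the saddle point. Four in five of 324 counted steps of the class show a correction from -2.3 kcal/mol to -1.2 kcal/mol, median -1.9 kcal/mol; this step's correction lies under that range. Taking 1.9 kcal/mol off the electronic barrier of each of these steps gave the one in free energy to within 0.7 kcal/mol in at least four cases in five: the margin to keep. 21.6 kcal/mol less 1.9 kcal/mol leaves 19.7 kcal/mol; computed: 18.8 kcal/mol; the gap, 0.9 kcal/mol, lies outside the margin.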